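Fluoro member: `F[C:4](=[CH2:3])[CH:2]=[O:5].C1[CH:8]=[CH:6]1>>F[C:4]1=[CH:2][O:5][C@H:6]2C[C@H:8]2[CH2:3]1`. Ethyl member: `CC[C:4](=[CH2:3])[CH:2]=[O:5].C1[CH:8]=[CH:6]1>>CC[C:4]1=[CH:2][O:5][C@H:6]2C[C@H:8]2[CH2:3]1`. As drawn, from left to right, either reaction is a hetero-Diels-Alder reaction of a heterodiene with an alkene.

One change between the two drawings: the group on C4 is a fluorine atom in the fluoro member and an ethyl group in the ethyl member. The rest is shared. The heterodiene is an unsaturated aldehyde, the chain O5, C2, C4, C3, with double bonds between O5 and C2 and between C4 and C3. The alkene is cyclopropene, its double bond between C8 and C6, a methylene carbon closing the three-membered ring. Two bonds form: C3-C8 and O5-C6. None breaks as drawn. C3-C4 drops to a single bond, C2-O5 drops to a single bond, C8-C6 drops to a single bond, and C4-C2 rises to a double bond. C4 carries neither new bond; it stands next to C3, which carries one. Each product has a six-membered ring of C4, C2, O5, C6, C8 and C3, fused at C6 and C8 to the intact three-membered ring, with the varied group still on C4.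

Either member's barrier starts from the separated molecules; one set of geometries, from the gas phase, serves both media; the barriers are given in electronic energy, all of them at B3LYP-D3(BJ)/def2-SVP; which barrier is the lower is said only for gaps over 1.0 kcal/mol. In the gas phase the barrier is 6.2 kcal/mol for the fluoro member and 8.3 kcal/mol for the ethyl member; the gap is 2.1 kcal/mol, and the lower barrier is the fluoro member's. In a conductor-like polarizable continuum model of acetonitrile the calculation gives 6.7 kcal/mol for the fluoro member and 9.2 kcal/mol for the ethyl member; the gap is 2.5 kcal/mol, and the lower barrier is the fluoro member's. The barriers move by +0.5 kcal/mol for the fluoro member and by +0.9 kcal/mol for the ethyl member between the gas phase and the conductor-like model of acetonitrile: the gap (the ethyl member's barrier less the fluoro member's) goes from +2.1 kcal/mol to +2.5 kcal/mol and so moves by 0.4 kcal/mol. Across 110 counted pairs of 138 reactions in this class, by size, the median move is 1.0 kcal/mol for a barrier and 0.5 kcal/mol for a gap, and eight gaps of ten move by 1.3 kcal/mol or less; among the 65 pairs with a called gap in the gas phase the order is the same in the conductor-like model of acetonitrile for 63, the other way round for none and too close to call for 2; the count takes in this pair too. Where a further pair of the class comes in, the gap in the gas phase carries over to the conductor-like model of acetonitrile as it is, within 1.3 kcal/mol in eight cases of ten; a single barrier is another matter: its median move, 1.0 kcal/mol, is at least twice the gap's, 0.5 kcal/mol; these numbers are on the change of medium alone, not on how true the continuum model is. For this pair the gap's move is 0.4 kcal/mol: within the 1.3 kcal/mol that covers eight cases of ten; the order of the two holds, with the fluoro member the lower in the gas phase as in the conductor-like model of acetonitrile.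

How often such an estimate holds was counted on some computed cases of the class; for further cases it may hold less often.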